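Notes to self on the nitrone plus alkyne step, `CC(=O)/[CH:1]=[N+:7](/C)[O-:6].FC(F)(F)[C:9]#[CH:8]>>CC(=O)[C@@H:1]1[N:7](C)[O:6][C:9](C(F)(F)F)=[CH:8]1`. Start with what is drawn. In `CC(=O)/[CH:1]=[N+:7](/C)[O-:6]` the carbon C1 carries an acetyl group and a hydrogen, N7 carries a methyl group and the formal positive charge, and O6 carries the formal negative charge. In `FC(F)(F)[C:9]#[CH:8]` the alkyne carbon C9 bears the trifluoromethyl group, while C8 has only a hydrogen. The product `CC(=O)[C@@H:1]1[N:7](C)[O:6][C:9](C(F)(F)F)=[CH:8]1` is a five-membered ring as drawn, with the acetyl group still on C1 and the trifluoromethyl group on the carbon next to the ring oxygen.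

Bond bookkeeping from the drawings: C1-C8 forms and O6-C9 forms. C1-N7 drops to a single bond. The triple bond of the alkyne ends up drawn as a double bond in the product. At the saddle point the reacting atoms form a ring of five atoms, and the acetyl carbonyl group is s-trans to the reacting C1-N7 double bond.

All stationary points were optimised at B3LYP-D3(BJ)/def2-SVP in the gas phase; every other level below is a single point on those structures. Questions to keep open while reading on: how high is the barrier at the level of the geometries, and what does each other level give for it?

Convention before any number: energies are given in electronic energy at B3LYP-D3(BJ)/def2-SVP in the gas phase, unless something else is named, and a barrier is counted from the separated molecules. For the climb to the saddle point the calculation finds a barrier of 4.7 kcal/mol in electronic energy above the separated molecules at B3LYP-D3(BJ)/def2-SVP in the gas phase. The product side comes with a reaction energy in electronic energy between the separate, relaxed molecules of the two sides at B3LYP-D3(BJ)/def2-SVP in the gas phase that comes to -50.2 kcal/mol.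

What does the dispersion term do here? The answer is that at B3LYP-D3(BJ)/def2-SVP, in electronic energy, the D3(BJ) dispersion term lowers the barrier, counted from the separated molecules, by 7.5 kcal/mol. Leaving that term out with the basis set kept, I get a barrier of 12.2 kcal/mol in electronic energy above the separated molecules at B3LYP/def2-SVP//B3LYP-D3(BJ)/def2-SVP in the gas phase. Next in the same family, with the other double-zeta basis set, comes a barrier of 11.8 kcal/mol in electronic energy above the separated molecules at B3LYP/6-31G(d)//B3LYP-D3(BJ)/def2-SVP in the gas phase. As a shift, going from B3LYP-D3(BJ)/def2-SVP to B3LYP/6-31G(d)//B3LYP-D3(BJ)/def2-SVP, in electronic energy in the gas phase, raises the barrier, counted from the separated molecules, by 7.0 kcal/mol.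

Now the dispersion term back in, with the triple-zeta basis set: going from B3LYP-D3(BJ)/def2-SVP to B3LYP-D3(BJ)/def2-TZVP//B3LYP-D3(BJ)/def2-SVP, in electronic energy in the gas phase, raises the barrier, counted from the separated molecules, by 4.8 kcal/mol. The number itself is a barrier of 9.5 kcal/mol in electronic energy above the separated molecules at B3LYP-D3(BJ)/def2-TZVP//B3LYP-D3(BJ)/def2-SVP in the gas phase.

Then the second functional family, one basis set at a time. For the Pople-type one, going from B3LYP-D3(BJ)/def2-SVP to ωB97X-D/6-311+G(d,p)//B3LYP-D3(BJ)/def2-SVP, in electronic energy in the gas phase, raises the barrier, counted from the separated molecules, by 4.7 kcal/mol. For the triple-zeta one, going from B3LYP-D3(BJ)/def2-SVP to ωB97X-D/def2-TZVP//B3LYP-D3(BJ)/def2-SVP, in electronic energy in the gas phase, raises the barrier, counted from the separated molecules, by 6.7 kcal/mol. The reaction energy there is worth noting too: the single points give a reaction energy in electronic energy between the separate, relaxed molecules of the two sides at ωB97X-D/def2-TZVP//B3LYP-D3(BJ)/def2-SVP in the gas phase that comes to -50.6 kcal/mol.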